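`FC(F)[C:7]#[N+:2][S-:4].COC(=O)[C:9](SC)=[CH2:6]`

Start with what hangs on the reacting atoms. On one partner a difluoromethyl group sits on C7, a carbon tied by a triple bond to N2, with S4 at the end of that chain. On the other partner C9 carries two groups, a methylthio group and a methyl ester, while its double-bond neighbour C6 is a plain methylene end with two hydrogens. The whole change as drawn is this: `FC(F)[C:7]#[N+:2][S-:4].COC(=O)[C:9](SC)=[CH2:6]>>COC(=O)[C@:9]1(SC)[C:7](C(F)F)=[N:2][S:4][CH2:6]1`.

As drawn, from left to right, this step is a 1,3-dipolar cycloaddition of a nitrile sulfide to an alkene.

Now take the two molecules one at a time, the way I would read a scheme on a colleague's slide. The nitrile sulfide, `FC(F)[C:7]#[N+:2][S-:4]`, is a three-atom chain of C7, N2 and S4, drawn with a formal plus charge on N2 and a formal minus charge on S4. Its two ends, C7 and S4, are the atoms that react. The alkene, `[CH2:6]=[C:9](SC)C(=O)OC`, offers its two carbons, C9 and C6. The labels pair them up: C7 meets C9, and S4 meets C6.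

Two bonds form, C7-C9 and S4-C6. In the same step C7-N2 drops from a triple to a double bond, and C9-C6 drops to a single bond. Every atom of both reactants ends up in `COC(=O)[C@@:9]1(SC)[CH2:6][S:4][N:2]=[C:7]1C(F)F`, and the formal charges on N2 and S4 are gone from the drawing. The nitrogen-sulfur link stays in place.

Walk round the new ring and you pass C9, C7, N2, S4 and C6, then back to C9: five atoms, so a five-membered ring closes. The difluoromethyl group stays on C7, now a ring carbon with its double bond to N2. C6 stays a methylene, now sitting between C9 and S4. C9 ends up carrying four different things: the methylthio group, the ester, C7 and C6. It is a stereocentre, and the drawing shows one of its two mirror-image forms. The product holds two sulfurs: S4 in the ring, and the methylthio sulfur outside it on C9.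

At the saddle point of this path, how far have C7-C9 and S4-C6 come?

A bond's progress is the share made of its change in Wiberg bond order from end to end of the path; the energies, electronic, in the gas phase, at B3LYP-D3(BJ)/def2-SVP, count from the complex of the two partners. The barrier comes to 9.0 kcal/mol, the reaction energy to -33.8 kcal/mol. The saddle point has C7-C9 at 2.29 Å (bond order 0.25) and S4-C6 at 2.57 Å (bond order 0.35).

30%: so far, on the mean, the two forming bonds have come at the saddle point; over 410 steps of the class, computed alike, the median is 27%, and the middle eight tenths run from 22% to 32%: this step lies inside that span. Of these steps the half with a reaction energy of -33.6 kcal/mol or under has its saddle points at a median of 26%, the other half at 29%: in this class the bonds have come less far at the saddle points of the more downhill steps; this step is of the more downhill half. Its class beside two others computed alike, in the order of their median reaction energies; each gives that median and the median of how far the bonds have come at the saddle points: this step's class, 410 steps: -33.6 kcal/mol, 27%; a 1,3-dipolar cycloaddition of a diazo compound to an alkene, 657 steps: -23.3 kcal/mol, 34%; a cheletropic loss of sulfur dioxide from a 3-sulfolene to a diene, 408 steps: +1.1 kcal/mol, 54%. On a next step of this step's class allow for 5 points to either side of the class's median: eight of ten or more of its steps lie within that; less far the more downhill that next step is. For steps of this kind the more reliable ωB97M-V/def2-TZVP puts the reaction energy about 10 kcal/mol lower than B3LYP-D3(BJ)/def2-SVP does, which would make it about -44 kcal/mol for this step. At ωB97M-V/def2-TZVP the median reaction energy for this step's class would be about -44 kcal/mol in place of -33.6 kcal/mol. At ωB97M-V/def2-TZVP the median reaction energy for the 1,3-dipolar cycloaddition of a diazo compound to an alkene would be about -31 kcal/mol in place of -23.3 kcal/mol. At ωB97M-V/def2-TZVP the median reaction energy for the cheletropic loss of sulfur dioxide from a 3-sulfolene to a diene would be about +14 kcal/mol in place of +1.1 kcal/mol.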